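`CC(=O)O/[CH:6]=[CH:2]/[CH:3]=[CH2:1].O=C1OC[CH:8]=[CH:5]1`

Six carbons make up the ring in which everything happens: C1, C3, C2 and C6 from the diene `C=C/C=C/OC(C)=O`, and C5 and C8 from the unsaturated lactone `O=C1C=CCO1`. With labels the step reads `CC(=O)O/[CH:6]=[CH:2]/[CH:3]=[CH2:1].O=C1OC[CH:8]=[CH:5]1>>CC(=O)O[C@H:6]1[CH:2]=[CH:3][CH2:1][C@H:8]2COC(=O)[C@@H:5]12`. Two bonds form. C1-C8 closes between the methylene end of the diene and the lactone carbon next to the ring methylene group. C6-C5 closes between the carbon that bears the acetoxy group and the carbon next to the lactone carbonyl. Inside the diene, C1-C3 drops to a single bond, C2-C6 drops to a single bond, and C3-C2 rises to a double bond. In the lactone, C8-C5 drops to a single bond. The product `CC(=O)O[C@H]1C=CC[C@H]2COC(=O)[C@H]21` is a cyclohexene joined along one edge to the lactone ring, and the transition state has the endo shape.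

How high is the climb to that saddle point? And does a single saddle point come with a single number, or does the number depend on how the energy is taken?

A convention is needed before any value means something: energies are given in electronic energy at ωB97M-V/def2-TZVP//B3LYP-D3(BJ)/def2-SVP in the gas phase, unless something else is named, and a barrier is counted from the separated molecules. For this cycloaddition the calculation finds a barrier in electronic energy above the separated molecules at ωB97M-V/def2-TZVP//B3LYP-D3(BJ)/def2-SVP in the gas phase that comes to 15.3 kcal/mol.

What do other levels of theory say for the very same geometries? Side by side, keeping the structures of the saddle point and of the minima on both sides as B3LYP-D3(BJ)/def2-SVP gave them, the barrier in electronic energy above the separated molecules in the gas phase is 7.4 kcal/mol at B3LYP-D3(BJ)/def2-SVP, 10.8 kcal/mol at PBE0-D3(BJ)/def2-TZVP, 11.4 kcal/mol at ωB97X-D/def2-SVP, 17.1 kcal/mol at ωB97X-D/def2-TZVP and 15.3 kcal/mol at ωB97M-V/def2-TZVP. Each of these can also be read as a step away from the level that produced the geometries. Set against B3LYP-D3(BJ)/def2-SVP, PBE0-D3(BJ)/def2-TZVP//B3LYP-D3(BJ)/def2-SVP raises the barrier, counted from the separated molecules, by 3.4 kcal/mol, both in electronic energy in the gas phase. Set against B3LYP-D3(BJ)/def2-SVP, ωB97X-D/def2-SVP//B3LYP-D3(BJ)/def2-SVP raises the barrier, counted from the separated molecules, by 4.0 kcal/mol, both in electronic energy in the gas phase. Set against B3LYP-D3(BJ)/def2-SVP, ωB97X-D/def2-TZVP//B3LYP-D3(BJ)/def2-SVP raises the barrier, counted from the separated molecules, by 9.7 kcal/mol, both in electronic energy in the gas phase.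

What does a surrounding medium do to the barrier? Two solvents were tried, each in two continuum models. Going from the gas phase to a conductor-like polarizable continuum model of toluene at B3LYP-D3(BJ)/def2-SVP, in electronic energy, raises the barrier, counted from the separated molecules, by 1.4 kcal/mol. Going from the gas phase to the SMD (solvation model based on density) continuum model of toluene at B3LYP-D3(BJ)/def2-SVP, in electronic energy, raises the barrier, counted from the separated molecules, by 1.9 kcal/mol. Going from the gas phase to a conductor-like polarizable continuum model of acetonitrile at B3LYP-D3(BJ)/def2-SVP, in electronic energy, raises the barrier, counted from the separated molecules, by 2.5 kcal/mol. Going from the gas phase to the SMD (solvation model based on density) continuum model of acetonitrile at B3LYP-D3(BJ)/def2-SVP, in electronic energy, raises the barrier, counted from the separated molecules, by 2.4 kcal/mol.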